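`O=[c:7]1[o:6][c:2](-c2ccccc2)[n:8][n:1]1-c1cc(F)cc(F)c1`

I start with the ring. Every member carries the same five-membered ring, and I walk around it atom by atom. N1 bears the group that varies. N8, its neighbour, bears no substituent. C2 bears a phenyl group, the same one in all seven members. O6 sits between C2 and C7. C7 bears an exocyclic oxygen and closes the ring back to N1.

I write one member out to keep the labels straight: `O=[c:7]1[o:6][c:2](-c2ccccc2)[n:8][n:1]1-c1cc(F)cc(F)c1>>O=[C:7]=[O:6].Fc1cc(F)cc([N-:1][N+:8]#[C:2]c2ccccc2)c1`. Two bonds break, C2-O6 and N1-C7. C7 leaves with O6 and the exocyclic oxygen as carbon dioxide. What stays behind is an open chain, drawn with a triple bond between C2 and N8, a positive charge on N8 and a negative charge on N1. All seven products are drawn this way. So I am looking at one reaction with one moving part.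

Where is that moving part? It stands directly on N1, an end of a breaking bond and the atom drawn with the negative charge. I sort the members by the atom attached to N1.

Four members put a ring carbon there: 3,5-difluorophenyl, 3-chlorophenyl, 4-cyanophenyl and 3-pyridyl. In these four the difference lies out on the ring. The 3,5-difluorophenyl group has two fluorines at meta positions. The 3-chlorophenyl group has one chlorine at a meta position. The 3-pyridyl group has a ring nitrogen at a meta position. The 4-cyanophenyl member, `N#Cc1ccc(-[n:1]2[n:8][c:2](-c3ccccc3)[o:6][c:7]2=O)cc1`, has its cyano group para to the carbon on N1.

Three members put a saturated carbon on N1. The propyl group brings a methylene end. The isopropyl group brings a branched carbon with two methyl groups. The dimethoxymethyl member, `COC(OC)n1nc(-c2ccccc2)oc1=O`, brings a carbon with two methoxy groups on it.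

The forecaster reasoned that the barrier should depend on how well the group on N1 can carry the negative charge gathering there. The forecaster expected that the four aryl groups would all give lower barriers than the saturated groups, because an aryl ring should conjugate with the emerging lone pair. The forecaster expected the 4-cyanophenyl member lowest, because a para cyano group should take the charge directly from N1. The 3,5-difluorophenyl member should come next, with two fluorines pulling from meta positions. The forecaster expected the 3-pyridyl member after that, because its ring nitrogen should withdraw through the ring. A single meta chlorine should be the weakest of the aryl set. The forecaster expected the dimethoxymethyl member above all the aryls and below the plain alkyl groups, because its two oxygens should help hold the charge. The two alkyl groups should release electrons and give the highest barriers. The forecaster reasoned that the branched isopropyl carbon should be more polarizable and accommodate the charge a little better, with propyl expected at the top.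

I commit to that ranking as the thing to test, and I fix the terms before any energy appears.

Energies are given in electronic energy at ωB97M-V/def2-TZVP//B3LYP-D3(BJ)/def2-SVP in the gas phase, unless something else is named, and a barrier is counted from the minimum at the reactant end of the path.

Now the seven climbs themselves.

The blind forecast that the barriers would rise in the order the 4-cyanophenyl member, the 3,5-difluorophenyl member, the 3-pyridyl member, the 3-chlorophenyl member, the dimethoxymethyl member, the isopropyl member and the propyl member does not hold: in rising order of the barrier in electronic energy above the minimum at the reactant end of the path at ωB97M-V/def2-TZVP//B3LYP-D3(BJ)/def2-SVP in the gas phase: the dimethoxymethyl member, 57.1 kcal/mol; the 4-cyanophenyl member, 59.1 kcal/mol, and the 3-pyridyl member, 59.2 kcal/mol, and the 3,5-difluorophenyl member, 59.6 kcal/mol, and the 3-chlorophenyl member, 59.9 kcal/mol, and the isopropyl member, 60.0 kcal/mol, and the propyl member, 60.1 kcal/mol, about the same.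

How wide is the series? Across the seven members I have a range of 3.0 kcal/mol between the lowest and the highest value of the barrier in electronic energy above the minimum at the reactant end of the path at ωB97M-V/def2-TZVP//B3LYP-D3(BJ)/def2-SVP in the gas phase in the series. The calculation that supplied the geometries gives a range of 2.2 kcal/mol between the lowest and the highest value of the barrier in electronic energy above the minimum at the reactant end of the path at B3LYP-D3(BJ)/def2-SVP in the gas phase in the series.

What else moves from member to member? I take the reaction energy and sample both groups. Starting from a ring carbon on N1, I find a reaction energy of 41.4 kcal/mol in electronic energy between the minima at the two ends of the path at ωB97M-V/def2-TZVP//B3LYP-D3(BJ)/def2-SVP in the gas phase for the 4-cyanophenyl member. The saturated carbon with two oxygens brings a reaction energy of 43.4 kcal/mol in electronic energy between the minima at the two ends of the path at ωB97M-V/def2-TZVP//B3LYP-D3(BJ)/def2-SVP in the gas phase for the dimethoxymethyl member. The plain chain brings a reaction energy of 49.0 kcal/mol in electronic energy between the minima at the two ends of the path at ωB97M-V/def2-TZVP//B3LYP-D3(BJ)/def2-SVP in the gas phase for the propyl member.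

Next I move to the saddle point itself, and I need one more convention for that.

The bond orders are of Wiberg's kind, in the IAO basis and the charges are IAO charges, at B3LYP-D3(BJ)/def2-SVP.

Where on the path does the saddle point stand? The transition state is late in all seven members.

How far have the two breaking bonds come? I take one member from each group and then the one with the two oxygens. The two breaking bonds have made 70% of their change in bond order on average at the transition state of the 4-cyanophenyl member. The two breaking bonds have made 68% of their change in bond order on average at the transition state of the propyl member. The two breaking bonds have made 68% of their change in bond order on average at the transition state of the dimethoxymethyl member.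

Now the charges, one atom at a time. I take O6, the atom that leaves with C7: in rising order of the charge on O6 at the transition state: the isopropyl member, -0.53 e, and the propyl member, -0.53 e, and the dimethoxymethyl member, -0.52 e, about the same; the 3-pyridyl member, -0.49 e, and the 3,5-difluorophenyl member, -0.48 e, and the 3-chlorophenyl member, -0.48 e, and the 4-cyanophenyl member, -0.47 e, about the same. Then I go to N1, the atom that bears the varied group: in rising order of the charge on N1 at the transition state: the dimethoxymethyl member, -0.17 e; the 3,5-difluorophenyl member, -0.14 e, and the 3-chlorophenyl member, -0.14 e, and the 3-pyridyl member, -0.14 e, and the 4-cyanophenyl member, -0.14 e, and the isopropyl member, -0.14 e, and the propyl member, -0.14 e, about the same.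

The two carbons remain. For one ring-carbon member I read C2 with a charge of 0.26 e at the transition state of the 4-cyanophenyl member and C7 with a charge of 0.59 e. For the plain chain I read C2 with a charge of 0.22 e at the transition state of the propyl member and C7 with a charge of 0.57 e.

One quantity is left to ask about. How evenly do the two breaking bonds move?

In rising order of the synchronicity at the transition state: the isopropyl member, 0.68, and the propyl member, 0.68, and the dimethoxymethyl member, 0.70, about the same; the 3-pyridyl member, 0.77, and the 3,5-difluorophenyl member, 0.78, and the 3-chlorophenyl member, 0.78, and the 4-cyanophenyl member, 0.79, about the same.

And which of the two has moved further? I check one member from each group. At the transition state of the 3,5-difluorophenyl member, N1-C7 is less advanced than C2-O6. At the transition state of the dimethoxymethyl member, C2-O6 is further along than N1-C7.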